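`CC(C)O[C:4]1=[C:7](C(F)(F)F)[C@H:2]2CC[C@@H:9]1[C:8]2=[O:1]>>CC(C)O[C:4]1=[CH:9]CC[CH:2]=[C:7]1C(F)(F)F.[C-:8]#[O+:1]`

`CCC[C:4]1=[C:7](C(F)(F)F)[C@H:2]2CC[C@@H:9]1[C:8]2=[O:1]>>CCC[C:4]1=[CH:9]CC[CH:2]=[C:7]1C(F)(F)F.[C-:8]#[O+:1]`

The pair shown is made of two reactions of a single class: from left to right as drawn, a cheletropic loss of carbon monoxide from a cyclic ketone to a diene each time.

The isopropoxy member and the propyl member share one frame on each side. On the left-hand side of each stands a single bridged ketone: a six-membered carbon ring of C2, C7, C4, C9 and two methylene carbons, spanned between C2 and C9 by the carbonyl carbon C8, which bears O1. C4 and C7 share the ring's double bond, and C7 carries a trifluoromethyl group. On the right-hand side stand two molecules: the six-membered ring as a diene, and carbon monoxide, made of C8 and O1. Two bonds break, C2-C8 and C9-C8, and the one-carbon bridge is gone. C2-C7 and C4-C9 each rise to a double bond, C7-C4 drops to a single bond, and C8-O1 rises to a triple bond. One group differs between the members, and it stands on C4 on both sides. In the isopropoxy member, C4 carries the isopropoxy group through its oxygen; in the propyl member, it carries a propyl chain through the chain's end carbon. That group therefore sits on an atom whose bonds change, C4 being an end of both C7-C4 and C4-C9, and next to C9, an end of a bond that breaks.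

Both reaction energies are defined alike: the difference between the separate, relaxed molecules of the two sides, with the left-hand side subtracted; the four numbers rest on the structures optimised at B3LYP-D3(BJ)/def2-SVP; the four reaction energies are electronic energies, computed for the gas phase; lower means more negative or less positive, and a lower member is named only where the two differ by more than 1.0 kcal/mol.

The reaction energies at B3LYP-D3(BJ)/def2-SVP are 11.2 kcal/mol (the isopropoxy member) and 12.3 kcal/mol (the propyl member): the isopropoxy member is lower in reaction energy by 1.1 kcal/mol.

The isopropoxy member's reaction energy at ωB97M-V/def2-TZVP amounts to 6.3 kcal/mol, the propyl member's to 8.9 kcal/mol: a difference of 2.6 kcal/mol, and the isopropoxy member lies lower.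

Subtracting the isopropoxy member's reaction energy from the propyl member's gives the energy of a formal exchange: the propyl member's reaction forwards, the isopropoxy member's backwards.

Between B3LYP-D3(BJ)/def2-SVP and ωB97M-V/def2-TZVP the shifts in reaction energy are -4.9 kcal/mol for the isopropoxy member, -3.4 kcal/mol for the propyl member; the difference reads +1.1 kcal/mol at B3LYP-D3(BJ)/def2-SVP and +2.6 kcal/mol at ωB97M-V/def2-TZVP and so changes by 1.5 kcal/mol.

In this class, where 320 pairs of 264 reactions are counted, signs aside, the median is 4.5 kcal/mol for a reaction energy's shift and 0.5 kcal/mol for a difference's change, and 1.1 kcal/mol bounds the change in eight pairs out of ten; of 192 pairs with a lower member at B3LYP-D3(BJ)/def2-SVP, that member is still the lower at ωB97M-V/def2-TZVP in 148, the other one in none, and the call is too close in 44; this pair was itself counted.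

If the pair is a new one of this class, the difference at ωB97M-V/def2-TZVP can be put equal to the one at B3LYP-D3(BJ)/def2-SVP, a rule that is off by 1.1 kcal/mol or less eight times out of ten; the lower member stays the lower in 148 of 192 pairs that can be ranked; for a single reaction energy the median shift is 4.5 kcal/mol, two times the difference's 0.5 kcal/mol or more; what is measured is the change of level, not the error of either level.

Carried over unchanged, this pair's difference would be off by 1.5 kcal/mol, outside the 1.1 kcal/mol allowed; the isopropoxy member stays the lower member, at B3LYP-D3(BJ)/def2-SVP and at ωB97M-V/def2-TZVP.

How often such an estimate holds was counted on some computed cases of the class; for further cases it may hold less often.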